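`C1COC([c:4]2[n:2][n:9][cH:3][n:6][n:5]2)O1.C[C:7]#[CH:11]>>C[C:7]1=[CH:11][C@@H:3]2[N:9]=[N:2][C@@:4]1(C1OCCO1)[N:5]=[N:6]2`

`C1COC([c:4]2[n:2][n:9][cH:3][n:6][n:5]2)O1.[CH:11]#[CH:7]>>C1COC([C@:4]23[N:2]=[N:9][C@H:3]([N:6]=[N:5]2)[CH:11]=[CH:7]3)O1`

The pair shown is made of two reactions of a single class: each time, from left to right as drawn, a Diels-Alder reaction of an azine with an alkyne.

Same in both: the azine on the left. It is a six-membered ring of four nitrogens and two carbons, with a dioxolane ring attached to one carbon. That carbon is C4; the other ring carbon, C3, carries a hydrogen. Its partner on the left is an alkyne with the triple bond C7-C11. On the right, each member has one bicyclic molecule: C3 and C4 are bridgeheads, linked by three two-atom bridges, N9 and N2, N6 and N5, C11 and C7. New on the right, in both members: C3-C11 and C4-C7, the two bonds that form. No bond is gone outright; the other changes are changes of order. C7-C11 drops to a double bond. N6-N5 and N9-N2 rise to double bonds. C3-N6, C3-N9, N5-C4 and N2-C4 drop to single bonds. Now the one change of group. The methyl member has a methyl group on C7, and the hydrogen member has a hydrogen there. That position is directly on an atom whose bonds change, on both sides: on the left an alkyne carbon, on the right a double-bond carbon bonded to the bridgehead C4.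

Either member's reaction energy is a difference between the separate, relaxed molecules of the two sides: right-hand side less left-hand side; the level B3LYP-D3(BJ)/def2-SVP and electronic energy are common to the four reaction energies; in the solvent model no structure is relaxed again: reactants and products stand as optimised in the gas phase; lower means further towards the negative; at 1.0 kcal/mol or less apart, two reaction energies are too close to call.

In the gas phase the reaction energy of the methyl member is -41.2 kcal/mol and that of the hydrogen member -43.7 kcal/mol; the hydrogen member's reaction energy is the lower of the two, by 2.5 kcal/mol.

In a conductor-like polarizable continuum model of acetonitrile, -38.2 kcal/mol is computed as the reaction energy of the methyl member, -40.5 kcal/mol as that of the hydrogen member, so that the hydrogen member lies 2.3 kcal/mol lower.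

The difference, the hydrogen member's reaction energy less the methyl member's, is itself a reaction energy: that of a formal exchange, the hydrogen member's reaction run forwards and the methyl member's run backwards.

The methyl member's reaction energy shifts by +3.0 kcal/mol between the gas phase and the conductor-like model of acetonitrile; the hydrogen member's shifts by +3.2 kcal/mol; the difference reads -2.5 kcal/mol in the gas phase and -2.3 kcal/mol in the conductor-like model of acetonitrile and so changes by 0.2 kcal/mol.

For this class the count runs over 100 pairs, which draw on 84 reactions: a reaction energy shifts by 3.2 kcal/mol in the median, a difference by 0.4 kcal/mol (sizes only); eight in ten differences change by 0.7 kcal/mol at most; a lower member can be named in the gas phase in 82 pairs: in the conductor-like model of acetonitrile the same member is lower in 74, the other in none, and the call is too close in 8; the pairs counted for the class include this pair.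

For one more pair from the class, take the difference in the conductor-like model of acetonitrile to be its value in the gas phase: within 0.7 kcal/mol of that value eight times out of ten; the ranking is kept in 74 of 82 ranked pairs; for a single reaction energy the median shift is 3.2 kcal/mol: at least twice a difference's 0.4 kcal/mol; what is measured is the change of medium, not the error of the continuum model.

Carried over unchanged, this pair's difference would be off by 0.2 kcal/mol, within the 0.7 kcal/mol allowed; the hydrogen member stays the lower member, in the gas phase and in the conductor-like model of acetonitrile.

How often such an estimate holds was counted on some computed cases of the class; for further cases it may hold less often.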